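Exam question: what happens to the bonds when `C=CC#[N+][O-]` meets `CC#CC`, where does the transition state lie, and how high is it?

Answer: the reactant end of the path holds both molecules with every bond as drawn on the left of this scheme: `C=C[C:1]#[N+:9][O-:8].C[C:5]#[C:4]C>>C=C[c:1]1[n:9][o:8][c:4](C)[c:5]1C`. As drawn, from left to right, this step is a 1,3-dipolar cycloaddition of a nitrile oxide to an alkyne.

The nitrile oxide is an open chain of atoms: a vinyl group sits on C1, C1 is joined to N9 by a triple bond, and N9 is joined to O8 by a single bond. N9 carries a formal positive charge and O8 a formal negative charge. The alkyne is a second open chain: C5 and C4 are joined by a triple bond, and each of them bears a methyl group. Neither molecule holds a ring at this end.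

The right side of the scheme shows a ring of five atoms, running C1, N9, O8, C4, C5 and back to C1, and it carries no formal charges. Two bonds form, C1-C5 and O8-C4, and these are the bonds that close the ring. C1-N9 and C5-C4 are triple bonds on the left and ring bonds on the right. The vinyl group stays on C1, and the methyl groups stay on C4 and C5.

Two conventions apply from here on. Unless something else is named, barriers are counted from the complex of the two partners and given in electronic energy, in the gas phase, at B3LYP-D3(BJ)/def2-SVP. Likewise, charges are IAO charges and bond orders are Wiberg bond orders in the IAO basis. The path runs in one stage.

Where on the path does the transition state lie? The transition state is reached at 23% of the stretch of the path in which the bonds change. How far have the two forming bonds come at that place? At the transition state the two forming bonds stand, on average, at 19% of their change in bond order; under 40% counts as early and over 60% as late, so it is early; the per cent of the stretch measures something else, the place on the way.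

How high does the transition state stand? The climb comes out as a barrier of 19.4 kcal/mol above the complex of the two partners, in electronic energy at B3LYP-D3(BJ)/def2-SVP in the gas phase. Beside it stands a barrier of 22.3 kcal/mol above the complex of the two partners, in electronic energy at ωB97M-V/def2-TZVP//B3LYP-D3(BJ)/def2-SVP in the gas phase.

What do C1-C5 and O8-C4 show in this part of the path? At 24% of the stretch of the path in which the bonds change, the electronic energy at B3LYP-D3(BJ)/def2-SVP in the gas phase is 19.4 kcal/mol above the complex of the two partners, with C1-C5 at 2.23 Å (bond order 0.28), O8-C4 at 2.35 Å (0.19).

And what do C1-C5 and O8-C4 show at the close of the stretch in which they change? At 100% of that stretch the energy is -62.5 kcal/mol, with C1-C5 at 1.49 Å (bond order 1.15), O8-C4 at 1.44 Å (1.05). From the point at 100% of that stretch the energy has 9.6 kcal/mol yet to fall to the minimum at the product end of the path. The computed step has a reaction energy that comes to -72.1 kcal/mol between the minima at the two ends of the path, in electronic energy at B3LYP-D3(BJ)/def2-SVP in the gas phase.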